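`c1ccc(C[C@@H:1]2[CH:7]=[CH:3][O:8]2)cc1>>c1ccc(C/[CH:1]=[CH:7]/[CH:3]=[O:8])cc1`

`C[Si](C)(C)[C@H:1]1[CH:7]=[CH:3][O:8]1>>C[Si](C)(C)/[CH:1]=[CH:7]/[CH:3]=[O:8]`

One class holds both reactions shown: taken from left to right as drawn, either one is a four-electron ring opening of a 2H-oxete.

Both reactions share one core of four atoms, C1, C7, C3 and O8. On the left-hand side of each, these atoms form a four-membered ring with a double bond between C3 and C7. On the right-hand side of each, they form an open chain that ends at O8 as an aldehyde. In the benzyl member and the trimethylsilyl member alike, O8-C1 breaks, and the ring is gone. C7-C1, single on the left, rises to a double bond. O8-C3, also single on the left, rises to a double bond. C3-C7 drops to a single bond.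

The one group changed from member to member is the group on C1. In the benzyl member, C1 carries a methylene carbon, and the phenyl ring stands one atom away from C1. In the trimethylsilyl member, C1 carries a silicon atom bearing three methyl groups. On the left-hand side of each reaction, the group therefore sits on a ring atom at one end of the bond that breaks. On the right-hand side, it sits on the same atom, now at the end of the new double bond and at the end of the chain opposite O8.

At neither level is a structure relaxed again: reactants and products stand as optimised at B3LYP-D3(BJ)/def2-SVP; one definition serves both members: right-hand side less left-hand side, taken between the reactant and the product, each at its lowest located minimum; the four reaction energies are electronic energies, computed for the gas phase; lower means more negative or less positive, and a lower member is named only where the two differ by more than 1.0 kcal/mol.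

For the reaction energy at M06-2X/def2-TZVP the calculation returns -25.2 kcal/mol for the benzyl member and -27.1 kcal/mol for the trimethylsilyl member, so that the trimethylsilyl member lies 1.9 kcal/mol lower.

At ωB97M-V/def2-TZVP, -25.3 kcal/mol is computed as the reaction energy of the benzyl member, -27.5 kcal/mol as that of the trimethylsilyl member; the difference comes to 2.2 kcal/mol, and the lower value belongs to the trimethylsilyl member.

The difference, the trimethylsilyl member's reaction energy less the benzyl member's, is itself a reaction energy: that of a formal exchange, the trimethylsilyl member's reaction run forwards and the benzyl member's run backwards.

The benzyl member's reaction energy shifts by -0.1 kcal/mol between M06-2X/def2-TZVP and ωB97M-V/def2-TZVP; the trimethylsilyl member's shifts by -0.4 kcal/mol: the difference goes from -1.9 kcal/mol to -2.2 kcal/mol, a change of 0.3 kcal/mol.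

From 264 reactions of this class 368 pairs were formed and counted: 0.4 kcal/mol is the median size of a difference's change, 0.3 kcal/mol that of a reaction energy's shift; in eight pairs out of ten the change is 0.8 kcal/mol or less; a lower member can be named at M06-2X/def2-TZVP in 296 pairs: at ωB97M-V/def2-TZVP the same member is lower in 280, the other in none, and the call is too close in 16; that count includes this pair.

In the case of one more pair from this class, the difference at ωB97M-V/def2-TZVP can be put equal to the one at M06-2X/def2-TZVP, a rule that is off by 0.8 kcal/mol or less eight times out of ten; the lower member stays the lower in 280 of 296 pairs that can be ranked; single reaction energies are shifted no more than differences in this class: 0.3 kcal/mol against 0.4 kcal/mol in the median; whether either level is right in itself, these counts do not say.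

In this pair the difference changes by 0.3 kcal/mol, within the rule's 0.8 kcal/mol; and the trimethylsilyl member keeps the lower reaction energy from M06-2X/def2-TZVP to ωB97M-V/def2-TZVP.

How often such an estimate holds was counted on some computed cases of the class; for further cases it may hold less often.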